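In `O=[N+]([O-])/[CH:5]=[CH:6]\[O:8][CH2:2][CH:4]=[CH2:9]>>O=[N+]([O-])[C@@H:5]([CH2:9][CH:4]=[CH2:2])[CH:6]=[O:8]`, C5-C9 is the new bond that forms and O8-C2 is the bond that breaks. Where do these four atoms stand in the reactant?

C5 and C6 are the two carbons of a double bond: C5 carries the nitro group and C6 carries the ether oxygen O8. O8 is joined to the methylene carbon C2, C2 is joined to C4, and C4 is joined by a double bond to the methylene end C9. These atoms make one open chain, running C5, C6, O8, C2, C4, C9. Its two ends are C5 and C9, and O8-C2 is its middle bond.

What becomes of the two double bonds? With O8-C2 gone, O8 keeps C6 as its one neighbour: C6-O8 rises to a double bond, and C5-C6 drops to a single bond. At the other end of the chain, C4-C9 drops to a single bond, and C2-C4 rises to a double bond. Reactant and product hold the same atoms, so the step is the rearrangement of one molecule.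

What does that molecule look like in the end? In `[CH2:2]=[CH:4][CH2:9][C@@H:5]([CH:6]=[O:8])[N+](=O)[O-]`, C5 bears the nitro group, one hydrogen, C6 and C9. C6 is now an aldehyde carbon, and C9 is a methylene carbon joined to C4, with C2 as the new methylene end of a terminal double bond. The four groups on C5 all differ, so C5 is a stereocentre in the product as drawn.

What shape do the reacting atoms take on the way? At the saddle point they form a ring of six atoms, a chair, made up of C5, C6, O8, C2, C4 and C9. Reactant and product are both open chains.

How high does that saddle point stand above the reactant?

Each number in a solvent rests on single points at the gas-phase geometries, in electronic energy at B3LYP-D3(BJ)/def2-SVP, and is set against the gas phase; the barrier is counted from the minimum at the reactant end of the path; up to 0.5 kcal/mol counts as about the same.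

For the passage through the chair, the calculation finds a barrier of 25.6 kcal/mol in the gas phase.

With the conductor-like model, acetonitrile raises the barrier by 0.4 kcal/mol; toluene raises it by 0.2 kcal/mol: both count as about the same as in the gas phase.

With SMD, acetonitrile raises the barrier by 0.3 kcal/mol; toluene raises it by 0.3 kcal/mol: both count as about the same as in the gas phase.

For each solvent the two continuum models, the conductor-like one and SMD, give barriers within 0.5 kcal/mol of each other.

The charges are IAO charges.

The labelled atoms, as drawn, are C5, C6, O8, C2, C4 and C9, and the bonds that change at them are C5-C9, O8-C2, C6-O8, C2-C4, C5-C6 and C4-C9.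

The labelled atoms bear 0.16 e more charge, whatever its sign, at the transition state than at the reactant end of the path.

In every 100 steps computed alike whose labelled atoms bear over 0.10 e more charge, signs aside, at the transition state, acetonitrile in the conductor-like model lowers the barrier in 64, raises it in 16 and leaves it about the same in 20: this step belongs to the 20 with about the same barrier; in SMD acetonitrile leaves this step's barrier about the same.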